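Start with what sits on the reacting atoms in `C[C:4](=[CH2:7])[C:6](F)=[CH2:3].C1COC(C[CH:2]=[O:5])O1>>C[C:4]1=[C:6](F)[CH2:3][C@@H:2](CC2OCCO2)[O:5][CH2:7]1`. In the diene, C6 carries the fluorine and C4 carries the methyl group, while C3 and C7 are bare methylene ends. C2 is the aldehyde carbon, with O5 on it and a methylene group leading to a dioxolane ring. Which bonds change? C3-C2 forms and C7-O5 forms. C4-C6 rises to a double bond, and C3-C6, C4-C7 and C2-O5 each drop to a single bond.

The step drawn here, read from left to right, is a hetero-Diels-Alder reaction of a diene with a heterodienophile.

What would you expect from the structures alone? The forecaster judged the aldehyde a weak dienophile. It reasoned that the fluorine on C6 would make the diene a poorer donor toward the carbonyl. It thought the methyl group on C4 would help modestly. The forecaster concluded that neither partner would ease the barrier, since neither would bring a strongly polarizing group and no acid would be there to activate the carbonyl. For the end of the path, it reasoned that three pi bonds would be traded for two sigma bonds and one pi bond. The forecaster expected a step less exothermic than an all-carbon cycloaddition because a strong carbonyl pi bond would be lost. It also thought the fluorinated double bond in the product would gain no special stabilization.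

Now to the calculation. The setting, unless another is named: electronic energy, ωB97M-V/def2-TZVP//B3LYP-D3(BJ)/def2-SVP, the gas phase, with a barrier measured from the separated molecules. How high is the barrier? The calculation finds a barrier of 24.1 kcal/mol at ωB97M-V/def2-TZVP//B3LYP-D3(BJ)/def2-SVP in the gas phase, in electronic energy, above the separated molecules. The blind forecast of 30.0 kcal/mol for the barrier in electronic energy above the separated molecules at ωB97M-V/def2-TZVP//B3LYP-D3(BJ)/def2-SVP in the gas phase lies 5.9 kcal/mol over the calculated value.

From where should you count? The two partners also form a complex, and that gives you a second zero. This second zero yields a barrier of 26.0 kcal/mol at ωB97M-V/def2-TZVP//B3LYP-D3(BJ)/def2-SVP in the gas phase, in electronic energy, above the complex of the two partners. How far apart do the two zeros lie? Counted from the complex of the two partners the barrier in electronic energy at B3LYP-D3(BJ)/def2-SVP in the gas phase is 4.6 kcal/mol higher than counted from the separated molecules. The depth of the complex is no sharp number here: in a double-zeta basis close partners borrow each other's basis functions, and that lowers both the complex and the transition state by a few kcal/mol against the separated molecules.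

Next, hold the structures still and change the method. Keeping the structures of the saddle point and of the minima on both sides as B3LYP-D3(BJ)/def2-SVP gave them, the barrier in electronic energy above the separated molecules in the gas phase is 16.8 kcal/mol at B3LYP-D3(BJ)/def2-SVP, 22.3 kcal/mol at B3LYP-D3(BJ)/def2-TZVP, 23.2 kcal/mol at M06-2X/6-311+G(d,p) and 24.1 kcal/mol at ωB97M-V/def2-TZVP. For a first comparison, in electronic energy in the gas phase, the change from B3LYP-D3(BJ)/def2-SVP to B3LYP-D3(BJ)/def2-TZVP//B3LYP-D3(BJ)/def2-SVP raises the barrier, counted from the separated molecules, by 5.5 kcal/mol. For a second comparison, in electronic energy in the gas phase, the change from B3LYP-D3(BJ)/def2-SVP to M06-2X/6-311+G(d,p)//B3LYP-D3(BJ)/def2-SVP raises the barrier, counted from the separated molecules, by 6.4 kcal/mol.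

Where does the step lead? The path ends with a reaction energy of -26.5 kcal/mol at ωB97M-V/def2-TZVP//B3LYP-D3(BJ)/def2-SVP in the gas phase, in electronic energy, between the minima at the two ends of the path. You also find a reaction energy of -24.6 kcal/mol at B3LYP-D3(BJ)/def2-SVP in the gas phase, in electronic energy, between the minima at the two ends of the path. The separated molecules give a reaction energy of -27.9 kcal/mol at ωB97M-V/def2-TZVP//B3LYP-D3(BJ)/def2-SVP in the gas phase, in electronic energy, between the separate, relaxed molecules of the two sides. The blind forecast of -18.0 kcal/mol for the reaction energy in electronic energy between the separate, relaxed molecules of the two sides at ωB97M-V/def2-TZVP//B3LYP-D3(BJ)/def2-SVP in the gas phase lies 9.9 kcal/mol over the calculated value.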